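The tert-butyl member: `CC(C)(C)[C:9](C)(C)[C:4](=O)[N:1]=[N+:7]=[N-:3]>>CC(C)(C)[C:9](C)(C)[N:1]=[C:4]=O.[N:7]#[N:3]`

The ethyl member: `CC[C:9](C)(C)[C:4](=O)[N:1]=[N+:7]=[N-:3]>>CC[C:9](C)(C)[N:1]=[C:4]=O.[N:7]#[N:3]`

Taken from left to right as drawn, each of the two reactions is a Curtius rearrangement.

Same in both: the left-hand side is one molecule, an acyl azide, and the right-hand side is two molecules, an isocyanate and dinitrogen. On the left, C9 carries two methyl groups and is bonded to the carbonyl carbon C4; C4 is bonded to N1, and N1, N7 and N3 make up the azide chain, with a positive formal charge on N7 and a negative one on N3. On the right, N7 and N3 are the uncharged dinitrogen, and the isocyanate holds C9, N1, C4 and the oxygen on C4.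

Bond changes, identical for the two members: C9-N1 forms as a new bond. C9-C4 breaks. N1-N7 breaks. C4-N1 rises to a double bond, and N7-N3 rises to a triple bond.

What differs is one group: the tert-butyl member has a tert-butyl group where the ethyl member has an ethyl group. In each member that group is bonded directly to C9, an atom whose bonds change. It stands two bonds from C4 on the left-hand side and two bonds from N1 on the right-hand side.

The structures of reactants and products were optimised once, at B3LYP-D3(BJ)/def2-SVP, and both levels use them; for both members the reaction energy is taken between the separate, relaxed molecules of the two sides, right-hand side less left-hand side; which member has the lower, that is the more negative, reaction energy is said only for differences above 1.0 kcal/mol; the reaction energies compared are electronic ones, for the gas phase. At M06-2X/def2-TZVP, -56.0 kcal/mol is computed as the reaction energy of the tert-butyl member, -54.7 kcal/mol as that of the ethyl member: a difference of 1.3 kcal/mol, and the tert-butyl member lies lower. The reaction energies at ωB97M-V/def2-TZVP are -56.7 kcal/mol (the tert-butyl member) and -55.2 kcal/mol (the ethyl member); the tert-butyl member's reaction energy is the lower of the two, by 1.5 kcal/mol. Run the ethyl member's reaction forwards and the tert-butyl member's backwards, on paper: the energy of that exchange is the ethyl member's reaction energy less the tert-butyl member's. On going from M06-2X/def2-TZVP to ωB97M-V/def2-TZVP the reaction energy of the tert-butyl member shifts by -0.7 kcal/mol, the one of the ethyl member by -0.5 kcal/mol; that takes the difference from +1.3 kcal/mol to +1.5 kcal/mol: a change of 0.2 kcal/mol. From 203 reactions of this class 297 pairs were formed and counted: one reaction energy shifts by 0.2 kcal/mol and a pair's difference by 0.1 kcal/mol (median sizes); in eight pairs out of ten the difference changes by 0.3 kcal/mol at most; a lower member is named at M06-2X/def2-TZVP in 143 pairs; at ωB97M-V/def2-TZVP that member stays lower in 138, gives way in none, and the call is too close in 5; this pair is one of the pairs counted for the class. If a further pair from the class is to be judged, estimate the difference at ωB97M-V/def2-TZVP by the one at M06-2X/def2-TZVP; eight times out of ten the two lie within 0.3 kcal/mol; the lower member stays the lower in 138 of 143 pairs that can be ranked; a difference changes by 0.1 kcal/mol in the median, a reaction energy on its own shifts by 0.2 kcal/mol: at least twice as much; whether either level is right in itself, these counts do not say. In this pair the difference changes by 0.2 kcal/mol, within the rule's 0.3 kcal/mol; the tert-butyl member stays the lower member, at M06-2X/def2-TZVP and at ωB97M-V/def2-TZVP.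

How often such an estimate holds was counted on some computed cases of the class; for further cases it may hold less often.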